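Which bonds have to be made and broken in `O[C@H]1[C@H](n2cccc2/[CH:6]=[N:3]/c2ccc(cc2)F)O[C@H](CO)[C@H]1O.O=C([OH:7])[C@H]1[N:10](CCC1)/[CH:9]=[CH:5]\C>>C(O)[C@@H]1[C@H]([C@@H](O)[C@H](n2cccc2[C@H:6]([NH:3]c2ccc(F)cc2)[C@H:5](C)/[CH:9]=[N+:10]2\[C@@H](CCC2)C([O-:7])=O)O1)O`? C6-C5 forms and joins two carbons of different molecules: C6 of the imine and C5, the carbon of the enamine that bears the methyl group. N3-H7 forms and H7-O7 breaks, and H7 of the carboxylic acid group is bonded to N3 in the product. C9-C5 turns into a single bond, N10-C9 becomes double, and C6-N3 turns into a single bond. In the product N10 carries a formal positive charge and O7 a formal negative one. The reactants are two molecules, and the product is one. The drawing shows an addition of a proline enamine to an imine.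

What has to be known about the energy of this step? How high is its saddle point, in which kind of energy, and counted from where? For a plain opening number, the zero is the separate molecules, in gas-phase electronic energy, save where noted. OrbMol v2 (a neural network potential) yielded the coordinates and energies. The computation shows a barrier that comes to 15.3 kcal/mol above the separate molecules, in electronic energy. The barrier is that of one starting conformer.

Is electronic energy the kind to quote, though? The next kind on hand is free energy, and for it the computed figure is a barrier that comes to 32.0 kcal/mol above the isolated molecules, in free energy (1 atm, 298 K, low modes after Grimme). How large is the shift between the two kinds? The barrier from the isolated molecules grows by 16.7 kcal/mol once free energy is used instead of electronic energy. The treatment of low modes after Grimme gives each vibration an entropy between that of a harmonic oscillator and that of a free rotor, the softer vibrations lying nearer the rotor, while zero-point energy and enthalpy stay harmonic.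

A sceptic also asks about the zero of the count. What becomes of the number when the two partners are taken as one bound unit? From the partners' complex the electronic barrier is 11.4 kcal/mol higher than from the isolated molecules. In electronic energy, the saddle point then stands at a barrier that comes to 26.7 kcal/mol above the partners' complex, in electronic energy. In free energy, the computation gives a barrier that comes to 28.3 kcal/mol above the partners' complex, in free energy.

What remains is the product side. The step has a -2.3 kcal/mol reaction energy from the first minimum to the last (a count that starts at the reactant complex), in electronic energy. The potential imitates ωB97M-V in def2-TZVPD. The energy of the saddle point was lowered by three tenths of a kcal/mol, a shift fitted to DFT on related steps. Zero-point energy is left out of the electronic energies, and a hydrogen moves in this step. The drawing leaves out a hydrogen bond from a hydroxyl hydrogen of the substrate to N3, present at the start. Not drawn is a hydrogen bond at the end, from a hydroxyl hydrogen of the substrate to O7.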